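In `C[N:2]=[N+:6]=[N-:7].C[C:9]([N+](=O)[O-])=[CH2:1]>>C[N:2]1[N:6]=[N:7][CH2:1][C@:9]1(C)[N+](=O)[O-]`, N2-C9 forms and N7-C1 forms. N2-N6 drops to a single bond, and C9-C1 drops to a single bond. No bond breaks outright.

The step drawn here, read from left to right, is a 1,3-dipolar cycloaddition of an azide to an alkene.

What are the two molecules on the left? One is `C[N:2]=[N+:6]=[N-:7]`, methyl azide, a chain of three nitrogens. N2 bears the methyl group, N6 stands in the middle with a formal positive charge, and N7 stands at the end with a formal negative charge. The other is `[CH2:1]=[C:9](C)[N+](=O)[O-]`, an alkene whose two carbons are C9 and C1.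

What sits at the carbons that react? C1 is a methylene end with two hydrogens. C9 carries a methyl group and a nitro group, joined through the nitro nitrogen.

What stands on the right? The one product, `C[N:2]1[N:6]=[N:7][CH2:1][C@:9]1(C)[N+](=O)[O-]`, is a five-membered ring of three nitrogens and two carbons, in the sequence N2, N6, N7, C1, C9. The formal charges on N6 and N7 are gone. C9 has four different substituents and is drawn with one configuration.

The geometries come from B3LYP-D3(BJ)/def2-SVP and stay the same at both levels; by reaction energy is meant the difference between the separate, relaxed molecules of the two sides; electronic energies in the gas phase are used throughout.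

From B3LYP/def2-SVP to B3LYP-D3(BJ)/def2-SVP this step's reaction energy goes from -22.8 kcal/mol to -29.8 kcal/mol; the shift is -7.0 kcal/mol.

Within the class, over 636 counted steps, the same change of level shifts the reaction energy by -7.5 kcal/mol in the median, by -9.2 kcal/mol to -6.0 kcal/mol in eight of ten; this step is among those counted and lies inside that span.

With a further step of this class in hand, the class's rule gives that step's reaction energy at B3LYP-D3(BJ)/def2-SVP as the one at B3LYP/def2-SVP less 7.5 kcal/mol, with a margin of 1.7 kcal/mol, as far as that span reaches from the median; such a margin covers the move from one level to the other and says nothing of the error left at the second.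

Worked on this step, -22.8 kcal/mol less 7.5 kcal/mol makes -30.3 kcal/mol; the calculation at B3LYP-D3(BJ)/def2-SVP has -29.8 kcal/mol, 0.5 kcal/mol away, inside the margin.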